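The structures as drawn are the place to begin, with the groups on and next to the reacting atoms: `COC(=O)[N-:2]/[N+:4](C)=[N:5]/C.c1cc([C:7]#[CH:1])co1>>COC(=O)[N:2]1[N:4](C)[N:5](C)[CH:1]=[C:7]1c1ccoc1`. The step drawn here, read from left to right, is a 1,3-dipolar cycloaddition of an azimine to an alkyne. The azimine is an open chain of three nitrogens: N2, N4 and N5. N2 carries the formal negative charge and bears an ester group, attached through its carbonyl carbon, and the other oxygen of that group bears a methyl group. N4, the middle atom of the chain, carries the formal positive charge and bears a methyl group of its own. N5, at the far end of the chain, bears a second methyl group. As drawn, a single bond joins N2 to N4 and a double bond joins N4 to N5. The alkyne has a triple bond between C1 and C7. C1 bears one hydrogen. C7 bears a furan ring, attached through a ring carbon that is separated from the ring oxygen by one carbon. The two end atoms of the azimine are the ones that bond to the alkyne. Two bonds form in this step: N5-C1, to the carbon that bears the hydrogen, and N2-C7, to the carbon that bears the furan ring. N5-N4 drops to a single bond, and C1-C7 drops to a double bond. The product holds a new five-membered ring of three nitrogens and two carbons, with the ester group on N2 and the furan ring on the neighbouring C7, and no atom in it carries a formal charge. In this class two molecules meet at the saddle point; level, geometries and harmonic frequencies: B3LYP-D3(BJ)/def2-SVP; ideal gases, 298.15 K, 1 atm each; barriers count from the separated molecules. The Gibbs free energy of activation is the electronic barrier plus the changes in zero-point energy and thermal enthalpy, plus the entropy term, which is minus the temperature times the change in entropy. This reaction's barrier: 5.3 kcal/mol in electronic energy, 19.4 kcal/mol in free energy; the correction is +14.1 kcal/mol. By itself the entropy term is +13.5 kcal/mol: two molecules that moved freely are one unit at the saddle point, and that motion is now vibration. In the 338 reactions counted for this class the median correction is +13.7 kcal/mol, four in five from +12.1 kcal/mol to +14.7 kcal/mol; here it lies inside that range. Adding 13.7 kcal/mol to the electronic barrier of each of these reactions gave the one in free energy to within 1.6 kcal/mol in at least four cases in five: the margin to keep. Here: 19.0 kcal/mol by the sum, 19.4 kcal/mol by the calculation: 0.4 kcal/mol apart, inside the margin.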